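What becomes of these two chlorine-bearing molecules when they join, and how far does the barrier of such a step depend on the calculation behind it?

Start with the groups on the reacting atoms in the reaction as drawn: `Cl/[CH:4]=[CH:9]\[CH:5]=[CH2:7].O=C/[CH:1]=[CH:2]/Cl>>O=C[C@H:1]1[CH2:7][CH:5]=[CH:9][C@@H:4](Cl)[C@@H:2]1Cl`. As drawn, from left to right, this step is a Diels-Alder reaction.

The first molecule, `Cl/[CH:4]=[CH:9]\[CH:5]=[CH2:7]`, is a diene, a chain of four carbons with double bonds at C9-C4 and C7-C5 and a single bond at C5-C9. One end of the chain, C4, bears a chlorine and a hydrogen. The other end, C7, is a methylene end with no substituent. The inner atoms C9 and C5 each bear one hydrogen. As drawn, the chlorine on C4 and the atom C5 stand on the same side of the double bond.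

The second molecule, `O=C/[CH:1]=[CH:2]/Cl`, is an aldehyde. Its double bond is C1-C2: C1 carries the formyl group, C2 carries a chlorine, and each also bears one hydrogen. As drawn, the formyl group and the chlorine stand on opposite sides of that double bond.

Two bonds form between the partners. C7-C1 forms between the methylene end and the carbon bearing the formyl group, and C4-C2 forms between the two carbons bearing chlorine. C5-C9 rises to a double bond. C7-C5 drops to a single bond, C9-C4 drops to a single bond, and C1-C2 drops to a single bond.

The product, `O=C[C@H:1]1[CH2:7][CH:5]=[CH:9][C@@H:4](Cl)[C@@H:2]1Cl`, has a new ring of six carbons, with the formyl group on C1 and chlorines on the neighbouring atoms C2 and C4.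

The transition state is exo, with the formyl group s-cis to the C1-C2 double bond and the reacting atoms in a ring of six atoms.

On geometries from B3LYP-D3(BJ)/def2-SVP throughout: electronic energies in the gas phase, with barriers from the separated molecules. +0.5 kcal/mol: by so much this step's barrier moves from M06-2X/def2-TZVP, 26.0 kcal/mol, to ωB97M-V/def2-TZVP, 26.5 kcal/mol. For that change the class's median is +0.7 kcal/mol over 3,831 steps computed alike; eight of ten lie between -0.2 kcal/mol and +1.2 kcal/mol; this step lies inside that span. In eight of ten or more of these steps the class's median, added to the barrier at M06-2X/def2-TZVP, gave the barrier at ωB97M-V/def2-TZVP to within 0.9 kcal/mol: on a next step of the class computed alike allow for that much. Held against this step: the sum, 26.7 kcal/mol, lies 0.2 kcal/mol from the barrier at ωB97M-V/def2-TZVP, 26.5 kcal/mol: inside the allowance.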